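What happens between this diazo compound and this imine, and how much does the barrier depend on the kind of calculation?

Start with the groups drawn at the reacting atoms in `C[C:2](C#N)=[N+:7]=[N-:3].C/[N:8]=[CH:9]/CC(F)(F)F>>C[C@@:2]1(C#N)[N:7]=[N:3][N:8](C)[C@H:9]1CC(F)(F)F`. As drawn, from left to right, this step is a 1,3-dipolar cycloaddition of a diazo compound to an imine.

In the diazo compound, C2 carries a methyl group and a cyano group, and a double bond joins it to N7. N7 bears the formal positive charge and is joined in turn to N3, the terminal nitrogen, which bears the formal negative charge. The chain of C2, N7 and N3 is the three-atom unit of the step, and neither nitrogen in it has a substituent of its own. In the imine, a double bond joins N8 and C9. N8 carries a methyl group. C9 carries one hydrogen and a methylene group, and that methylene group holds a trifluoromethyl group. The cyano group and the trifluoromethyl group stand outside the bond changes.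

Now pair the ends of the two units. C2 meets C9, and the new bond C2-C9 forms. N3 meets N8, and the new bond N3-N8 forms. Two bonds form and none breaks. C2-N7 drops to a single bond, and C9-N8 drops to a single bond.

The product `C[N:8]1[N:3]=[N:7][C@@:2](C)(C#N)[C@@H:9]1CC(F)(F)F` holds a new five-membered ring of two carbons and three nitrogens, running C2, N7, N3, N8, C9. The diazo compound gives three of the ring atoms and the imine gives two. C2 now bears the methyl group, the cyano group, N7 and C9. C9 bears its hydrogen, the methylene group, N8 and C2, and both carbons are drawn as stereocentres. N8 bears its methyl group, C9 and N3, and the formal charges are gone.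

Electronic energies in the gas phase, barriers from the separated molecules; both levels on geometries from B3LYP-D3(BJ)/def2-SVP. From B3LYP-D3(BJ)/def2-SVP to ωB97M-V/def2-TZVP this step's barrier goes from 19.5 kcal/mol to 22.2 kcal/mol: by +2.7 kcal/mol. The class's own record, 61 steps computed alike: a median move of +3.1 kcal/mol, eight of ten from +2.0 kcal/mol to +4.2 kcal/mol: this step lies inside that span. The barrier at B3LYP-D3(BJ)/def2-SVP with the class's median added came within 1.1 kcal/mol of the barrier at ωB97M-V/def2-TZVP in eight of ten or more of these steps: allow for as much on a next step of the class. For this step too the sum came within the allowance: 22.6 kcal/mol, 0.4 kcal/mol from its barrier at ωB97M-V/def2-TZVP; without the median added the miss is 2.7 kcal/mol; this step is itself among the 61 steps counted.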